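Both paths start from the same two molecules: the nitrile sulfide `Fc1ccc([C:4]#[N+:7][S-:5])cc1`, with its fluorophenyl ring on C4, and the alkyne `CC(C)(C)[C:6]#[CH:2]`, with its tert-butyl group on C6 and its hydrogen on C2. Both also end in the same kind of product, a five-membered ring in which sulfur and nitrogen are bonded to each other, with the fluorophenyl ring and the tert-butyl group as its two substituents. Each molecule brings two atoms to the new bonds. The nitrile sulfide brings C4 and S5, the two ends of its three-atom chain, with N7 between them; the alkyne brings C2 and C6. Two new bonds form in each path. In both drawn products, C4-N7 and C2-C6 are ring bonds.

What is open is the pairing, and an unsymmetrical alkyne allows two. On the substituted carbon at sulfur path, C4-C2 forms and S5-C6 forms: `Fc1ccc([C:4]#[N+:7][S-:5])cc1.CC(C)(C)[C:6]#[CH:2]>>CC(C)(C)[c:6]1[s:5][n:7][c:4](-c2ccc(F)cc2)[cH:2]1`. The tert-butyl carbon ends up bonded to sulfur in `CC(C)(C)[c:6]1[cH:2][c:4](-c2ccc(F)cc2)[n:7][s:5]1`, and the hydrogen-bearing ring carbon is bonded to the carbon that bears the fluorophenyl ring. On the substituted carbon at carbon path, C4-C6 forms and S5-C2 forms: `Fc1ccc([C:4]#[N+:7][S-:5])cc1.CC(C)(C)[C:6]#[CH:2]>>CC(C)(C)[c:6]1[c:4](-c2ccc(F)cc2)[n:7][s:5][cH:2]1`. Here the tert-butyl carbon ends up bonded to the carbon that bears the fluorophenyl ring in `CC(C)(C)c1csnc1-c1ccc(F)cc1`, and the hydrogen-bearing ring carbon is bonded to sulfur.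

How far have the new bonds come at each transition state? How high is each barrier above the separated molecules? Which product has the more negative reaction energy? And what differs in the charges on the reacting atoms when the two saddle points are set side by side?

Take the bonds to begin with, before any energy. Charges are IAO charges and bond orders are Wiberg bond orders in the IAO basis, at B3LYP-D3(BJ)/def2-SVP. The transition state is early in both paths. The two paths are about the same in the mean share of their change in bond order that the two forming bonds have made and the synchronicity, all at the transition state. Looking at the two new bonds one against the other, at the transition state of the substituted carbon at carbon path, S5-C2 and C4-C6 are about equally far along.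

Now the energies. Energies are given in electronic energy at ωB97M-V/def2-TZVP//B3LYP-D3(BJ)/def2-SVP in the gas phase, unless something else is named, and a barrier is counted from the separated molecules. Setting the two saddle points against each other, going from the substituted carbon at sulfur path to the substituted carbon at carbon path raises the barrier in electronic energy above the separated molecules at ωB97M-V/def2-TZVP//B3LYP-D3(BJ)/def2-SVP in the gas phase by 4.7 kcal/mol, from 11.3 kcal/mol to 16.0 kcal/mol. On these barriers, the substituted carbon at sulfur path is favoured over the substituted carbon at carbon path, of the paths computed. Each path then runs on to its own ring. The reaction energy in electronic energy between the separate, relaxed molecules of the two sides at ωB97M-V/def2-TZVP//B3LYP-D3(BJ)/def2-SVP in the gas phase on the substituted carbon at sulfur path, -86.7 kcal/mol, is lower than that on the substituted carbon at carbon path, -81.3 kcal/mol. The barrier in electronic energy above the separated molecules at B3LYP-D3(BJ)/def2-SVP in the gas phase on the substituted carbon at sulfur path, 6.4 kcal/mol, is lower than that on the substituted carbon at carbon path, 12.3 kcal/mol.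

What tells the two saddle points apart, with the progress of the bonds set aside? The charges on the four reacting atoms are the place to look. Start with the alkyne, where C2 meets C4 on one path and S5 on the other. The two alkyne carbons come out with a charge of -0.27 e on C2 at the transition state of the substituted carbon at sulfur path and a charge of -0.01 e on C6. Those same two atoms, read in the rival structure, carry a charge of -0.23 e on C2 at the transition state of the substituted carbon at carbon path and a charge of -0.09 e on C6. Now the nitrile sulfide, beginning with the carbon that bears the fluorophenyl ring. The charge on C4 at the transition state of the substituted carbon at carbon path, 0.09 e, is more negative than that at the transition state of the substituted carbon at sulfur path, 0.12 e. Sulfur is the atom that gains a new carbon neighbour in both paths. The charge on S5 at the transition state of the substituted carbon at carbon path, 0.07 e, is more positive than that at the transition state of the substituted carbon at sulfur path, 0.00 e. Does the barrier go along with the charge on S5 at the transition state? In this pair the lower barrier in electronic energy above the separated molecules at ωB97M-V/def2-TZVP//B3LYP-D3(BJ)/def2-SVP in the gas phase goes with the more negative charge on S5 at the transition state.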